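`Cl/[CH:4]=[CH:9]/[CH:6]=[CH2:7].CO/[CH:2]=[CH:8]/C#N`

C7-C8 and C4-C2 are the two bonds to make in `Cl/[CH:4]=[CH:9]/[CH:6]=[CH2:7].CO/[CH:2]=[CH:8]/C#N>>CO[C@@H:2]1[C@@H:4](Cl)[CH:9]=[CH:6][CH2:7][C@H:8]1C#N`, and no bond breaks outright. One partner is the diene, an open chain of four carbons, C4, C9, C6 and C7, with double bonds at C9-C4 and C7-C6 and a single bond at C6-C9 between them. Its one substituent is a chlorine on C4, at one end of the chain; the other end, C7, is a plain methylene end carrying two hydrogens. The other partner is the dienophile, an alkene with its double bond at C8-C2. Each of those two carbons carries one hydrogen and one group: a methoxy group on C2 and a cyano group on C8. In the same step, C9-C4, C7-C6 and C8-C2 each drop to a single bond, and C6-C9 rises to a double bond. The product has a new ring of six carbons, in which the chlorine-bearing C4 is bonded to the methoxy-bearing C2, and the cyano-bearing C8 is bonded to the methylene carbon C7.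

Of this reaction's class 32 reactions are computed by us and summarised on a card (the numbers of one class's reactions, counted together); each is, as drawn, a Diels-Alder reaction; all of them pair a 1-substituted open-chain diene with an (E)-1,2-disubstituted alkene; for each the path counted is the one that puts the dienophile's carbonyl or cyano group on its double bond endo (under the diene, towards its two inner carbons) and places the carbon that bears it 1,3 to the diene's substituted carbon on the new ring; their size: 10 to 11 non-hydrogen atoms in all. A barrier counts from the separated molecules; all energies are electronic, at ωB97M-V/def2-TZVP//B3LYP-D3(BJ)/def2-SVP in the gas phase. The card's median barrier is 20.3 kcal/mol, and eight of ten of its barriers lie between 17.5 kcal/mol and 25.9 kcal/mol. On its own members, one left out at a time, the card's estimate errs by 2.9 kcal/mol on the mean and stays within two kcal/mol for 34% of them. Left out in its turn, this reaction is given 20.3 kcal/mol. The barrier that the calculation finds for this reaction is 24.6 kcal/mol. This barrier lies inside the span in which eight of ten of the card's barriers lie. The estimate stands 4.3 kcal/mol too low, which is larger than the 2.9 kcal/mol that the card errs by on the mean. The card tells the two forming bonds by their length: in each of its reactions the shorter one and the longer one; at the saddle point, for the shorter forming bond (C7-C8 here) the card's middle eight tenths run from 2.13 Å to 2.23 Å, the card's estimate is 2.16 Å, the calculated length 2.15 Å; for the longer forming bond (C4-C2 here) the card's middle eight tenths run from 2.24 Å to 2.38 Å, the card's estimate is 2.29 Å, the calculated length 2.29 Å.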